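How high is the barrier of the step `COCc1cccc[c:1]1[O:5][C:6](SC)=[S:7]>>COCc1cccc[c:1]1[S:7][C:6](SC)=[O:5]` at each of four levels of theory?

C1-S7 has to form and C1-O5 has to break. O5 and S7 both stay on C6: O5-C6 rises to a double bond and C6-S7 drops to a single bond. C1 is the ring carbon that carries O5 in the reactant and S7 in the product; the ring carbon next to it bears the methoxymethyl group, and C6 bears the methylthio group on both sides of the arrow. As drawn, from left to right, this step is a 1,3 shift of an aryl group from oxygen to sulfur in O-aryl thiono compounds.

The drawing settles which bonds change; what the change costs is a matter of energy. The saddle point and the minima on both sides were optimised at B3LYP-D3(BJ)/def2-SVP, the geometry's own level, and each other level is a single point on those structures. Two things stay open. What does going from the geometry's own level to each of the others do to the barrier? And how high does the barrier stand at each level, with what reaction energy beside it?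

What follows is electronic energy at B3LYP-D3(BJ)/def2-SVP in the gas phase, with each barrier counted from the reactant at its lowest located minimum, wherever nothing else is named.

The shifts come first, taken one level name after another. With the first single-point level, set against B3LYP-D3(BJ)/def2-SVP, B3LYP/6-31G(d)//B3LYP-D3(BJ)/def2-SVP lowers the barrier, counted from the reactant at its lowest located minimum, by 1.4 kcal/mol; both barriers are in electronic energy in the gas phase. Turning to the second, set against B3LYP-D3(BJ)/def2-SVP, PBE0-D3(BJ)/def2-TZVP//B3LYP-D3(BJ)/def2-SVP lowers the barrier, counted from the reactant at its lowest located minimum, by 1.9 kcal/mol; both barriers are in electronic energy in the gas phase. For the third, set against B3LYP-D3(BJ)/def2-SVP, ωB97M-V/def2-TZVP//B3LYP-D3(BJ)/def2-SVP moves the barrier, counted from the reactant at its lowest located minimum, by 0.9 kcal/mol: the two values count as about the same; both barriers are in electronic energy in the gas phase.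

Now the barriers themselves, in the same order, with the geometry's own level at the head. The optimised saddle point opens the series with a 40.7 kcal/mol barrier above the reactant at its lowest located minimum, in electronic energy at B3LYP-D3(BJ)/def2-SVP in the gas phase. The first single point comes out with a 39.3 kcal/mol barrier above the reactant at its lowest located minimum, in electronic energy at B3LYP/6-31G(d)//B3LYP-D3(BJ)/def2-SVP in the gas phase. The second carries a 38.8 kcal/mol barrier above the reactant at its lowest located minimum, in electronic energy at PBE0-D3(BJ)/def2-TZVP//B3LYP-D3(BJ)/def2-SVP in the gas phase. The third shows a 41.6 kcal/mol barrier above the reactant at its lowest located minimum, in electronic energy at ωB97M-V/def2-TZVP//B3LYP-D3(BJ)/def2-SVP in the gas phase.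

The product side is still to be placed. In the product C1 carries S7, and O5 is double-bonded to C6. What energy separates this structure from the reactant at each level? The geometry's own level has a reaction energy that comes to -11.9 kcal/mol between the reactant and the product, each at its lowest located minimum, in electronic energy at B3LYP-D3(BJ)/def2-SVP in the gas phase. The first single point has a reaction energy that comes to -12.1 kcal/mol between the reactant and the product, each at its lowest located minimum, in electronic energy at B3LYP/6-31G(d)//B3LYP-D3(BJ)/def2-SVP in the gas phase. The second comes out with a reaction energy that comes to -15.0 kcal/mol between the reactant and the product, each at its lowest located minimum, in electronic energy at PBE0-D3(BJ)/def2-TZVP//B3LYP-D3(BJ)/def2-SVP in the gas phase. The third closes the series with a reaction energy that comes to -14.2 kcal/mol between the reactant and the product, each at its lowest located minimum, in electronic energy at ωB97M-V/def2-TZVP//B3LYP-D3(BJ)/def2-SVP in the gas phase.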